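For the reaction `O=S(=O)(c1ccccc1)[CH:6]=[N+:2]=[N-:9].N#CC[C:8]#[CH:3]>>N#CC[C:8]1=[CH:3][N:9]=[N:2][C@H:6]1S(=O)(=O)c1ccccc1`, state which bonds are made and broken and how high the barrier of the step is.

Two bonds must be made: C6-C8 and N9-C3. No bond is broken outright. C6-N2 drops to a single bond, and C8-C3 drops to a double bond. N9-N2 is drawn as a double bond in both structures.

C6 is the diazo carbon of `[N-:9]=[N+:2]=[CH:6]S(=O)(=O)c1ccccc1`: it carries one hydrogen and the phenylsulfonyl group, and it is tied to the central nitrogen N2, which bears the formal positive charge, while the terminal nitrogen N9 bears the formal negative one. In `[CH:3]#[C:8]CC#N` the triple bond runs between C3, the terminal carbon with its hydrogen, and C8, which carries the cyanomethyl group.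

The two ends of the diazo unit, C6 and N9, take up the new bonds, and N2 stands between them. The alkyne offers its two carbons to those ends: C6 goes to C8, and N9 goes to C3. The sulfonyl-bearing carbon and the cyanomethyl-bearing carbon thus become neighbours. In `N#CC[C:8]1=[CH:3][N:9]=[N:2][C@H:6]1S(=O)(=O)c1ccccc1` a five-membered ring results, running C6, C8, C3, N9, N2 and back to C6. C8 and C3 are joined by one double bond of the ring, N9 and N2 by the other, and C3 keeps its hydrogen. C6 now has four single bonds, to C8, N2, sulfur and hydrogen, and is a stereocentre as drawn. The formal charges of the reactant are gone in the product, and the cyano group and the phenyl ring pass through unchanged. At the saddle point of the step the reacting atoms form a ring of five atoms. What remains is the barrier itself.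

Each number in a solvent rests on single points at the gas-phase geometries, in electronic energy at B3LYP-D3(BJ)/def2-SVP, and is set against the gas phase; the barrier is counted from the complex of the two partners; up to 0.5 kcal/mol counts as about the same.

For this step the calculation finds a barrier of 16.9 kcal/mol in the gas phase.

The conductor-like model raises the barrier by 1.5 kcal/mol in acetonitrile and raises it by 0.8 kcal/mol in toluene.

SMD raises the barrier by 1.3 kcal/mol in acetonitrile and raises it by 0.3 kcal/mol in toluene: the second counts as about the same as in the gas phase.

The conductor-like model and SMD lie within 0.5 kcal/mol of each other in the barrier, for each solvent.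

The charges are IAO charges.

The labelled atoms are C6, N2 and N9 of the diazo unit and C8 and C3 of the alkyne; at them C6-C8 and N9-C3 form, C6-N2 drops to a single bond and C8-C3 drops to a double bond.

Signs aside, the labelled atoms bear 0.21 e less charge at the transition state than at the reactant end of the path.

In every 100 steps computed alike whose labelled atoms bear over 0.10 e less charge, signs aside, at the transition state, acetonitrile in the conductor-like model lowers the barrier in 30, raises it in 35 and leaves it about the same in 35: this step belongs to the 35 with the higher barrier; in SMD acetonitrile raises this step's barrier.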